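Two structures enter this step: partner A is `N#CC[C:8](CC#N)=[N+:1]([O-])[O-]`, which bears N1 and C8, and partner B is `CCC[CH:3]=[O:5]`, which bears C3 and O5. C8 carries two methylene arms, each ending in a cyano group, and stands double-bonded to N1, which bears two oxygens with a formal negative charge each. C3 is a carbonyl carbon with one hydrogen and a propyl chain, double-bonded to O5. The step as drawn reads `N#CC[C:8](CC#N)=[N+:1]([O-])[O-].CCC[CH:3]=[O:5]>>CCC[C@H:3]([C:8](CC#N)(CC#N)[N+:1](=O)[O-])[O-:5]`. The step drawn here, read from left to right, is an addition of a nitronate to an aldehyde, the carbon-carbon step of the Henry reaction. One bond forms, C8-C3. In the product C8-N1 drops to a single bond, one N1-O bond rises to a double bond, C3-O5 drops to a single bond, and O5 bears a formal negative charge. Three questions open up: which partner gives electrons, how long is the new bond at the transition state, and how high is the climb?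

The optimised transition state has C8-C3 measuring 1.90 Å at the transition state; the path then ends with C8-C3 measuring 1.69 Å at the product end of the path. The charges are IAO charges and the bond orders are of Wiberg's kind, in the IAO basis, at B3LYP-D3(BJ)/ma-def2-SVP (with p functions on hydrogen). In these terms the saddle point has C8-C3 with a bond order of 0.54 at the transition state, C8-N1 with a bond order of 1.05 and C3-O5 with a bond order of 1.39. Where between the two ends of the path does this point lie? C8-C3 stands at 71% of its change in bond order, and the saddle point is late.

Which partner gives electrons? Partner A has given up 0.47 e of charge at the transition state, and partner B has taken up 0.47 e of charge at the transition state. For C8, the path runs from -0.05 e on C8 at the reactant end of the path to 0.01 e on C8 at the transition state. For C3, it runs from 0.29 e on C3 at the reactant end of the path to 0.21 e on C3 at the transition state. The frontier orbitals give a second view of the same question: the gap from the HOMO of partner A to the LUMO of partner B at B3LYP-D3(BJ)/ma-def2-SVP (with p functions on hydrogen), 4.5 eV, is smaller than the gap from the HOMO of partner B to the LUMO of partner A at B3LYP-D3(BJ)/ma-def2-SVP (with p functions on hydrogen), 6.8 eV.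

The level is PBE0-D3(BJ)/def2-TZVP//B3LYP-D3(BJ)/ma-def2-SVP (with p functions on hydrogen) in a conductor-like polarizable continuum model of dimethyl sulfoxide, the energies are given in electronic energy and a barrier is counted from the separated molecules, unless something else is named; the geometries were optimised in that medium too. Bending each partner into its transition-state shape has a price, and the electronic distortion energy of partner B at B3LYP-D3(BJ)/ma-def2-SVP (with p functions on hydrogen) in a conductor-like polarizable continuum model of dimethyl sulfoxide, 17.5 kcal/mol, is larger than that of partner A, 8.7 kcal/mol. Against that price stands an electronic interaction energy of -22.5 kcal/mol between the two distorted partners at the transition state at B3LYP-D3(BJ)/ma-def2-SVP (with p functions on hydrogen) in a conductor-like polarizable continuum model of dimethyl sulfoxide. How high is the climb? The calculation gives a barrier of 1.7 kcal/mol in electronic energy above the separated molecules at PBE0-D3(BJ)/def2-TZVP//B3LYP-D3(BJ)/ma-def2-SVP (with p functions on hydrogen) in a conductor-like polarizable continuum model of dimethyl sulfoxide. The same saddle point carries a barrier of 6.0 kcal/mol in electronic energy above the complex of the two partners at PBE0-D3(BJ)/def2-TZVP//B3LYP-D3(BJ)/ma-def2-SVP (with p functions on hydrogen) in a conductor-like polarizable continuum model of dimethyl sulfoxide. Where does the step end? The computed path arrives at a reaction energy of 0.2 kcal/mol in electronic energy between the separate, relaxed molecules of the two sides at PBE0-D3(BJ)/def2-TZVP//B3LYP-D3(BJ)/ma-def2-SVP (with p functions on hydrogen) in a conductor-like polarizable continuum model of dimethyl sulfoxide.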